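The methoxyphenyl group of `COc1ccc([C:7]2=[CH:1][CH2:6][O:5][S@:4](=O)[CH2:3]2)cc1` stands on C7, and its methoxy group sits opposite the point of attachment. C7 is a ring atom, joined by a double bond to C1, which bears one hydrogen. The six-membered ring holds four carbons and two neighbouring heteroatoms, S4 and O5. C6 is a methylene group between C1 and O5, and C3 is a methylene group between S4 and C7. S4 also carries a sulfinyl oxygen outside the ring, and the drawing fixes the configuration at this sulfur. Each methylene carbon therefore has one bond to a ring heteroatom. C3-S4 breaks and C6-O5 breaks in the same step. The four carbons leave as the diene `[CH2:6]=[CH:1][C:7](=[CH2:3])c1ccc(OC)cc1`, and S4 leaves with its two oxygens as sulfur dioxide, `O=[S:4]=[O:5]`. Within the carbon chain, C3-C7 rises to a double bond, C1-C6 rises to a double bond and C7-C1 drops to a single bond. O5-S4 rises to a double bond in the departing sulfur dioxide. With labels on the reacting atoms, the step is `COc1ccc([C:7]2=[CH:1][CH2:6][O:5][S@:4](=O)[CH2:3]2)cc1>>COc1ccc([C:7]([CH:1]=[CH2:6])=[CH2:3])cc1.O=[S:4]=[O:5]`.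

The fork lies in the name of the path, and the list of changing bonds is common to both. The endo path starts from `COc1ccc([C:7]2=[CH:1][CH2:6][O:5][S@:4](=O)[CH2:3]2)cc1` and the exo path from `COc1ccc([C:7]2=[CH:1][CH2:6][O:5][S@@:4](=O)[CH2:3]2)cc1`, and these two drawings differ in the configuration at S4 alone. They are mirror images, and either enantiomer can take either path. At the transition state of each path, the reacting atoms form a ring of six atoms.

The forecaster pictured the endo path with the sulfinyl oxygen over the forming diene. The forecaster pictured the exo path with that oxygen turned away and the sulfur lone pair over the diene. The forecaster reasoned that the oxygen lone pairs would interact favourably with the developing pi system. It expected the methoxyphenyl group to push electron density into that pi system. The forecaster judged that a sulfur lone pair over the same pi system would be a less favourable contact. The forecaster reasoned that reactant conformers would not change the comparison, and that only the transition-state energies would matter. The forecaster judged that the aryl group would be too remote from S4 to reverse the preference. The forecaster expected that the endo transition state would be the lower one. The forecaster reasoned that the two would differ by a clear margin.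

Unless something else is named, an energy here is an electronic energy at ωB97M-V/def2-TZVP on geometries from B3LYP-D3(BJ)/def2-SVP in the gas phase, and a barrier is counted from the reactant at its lowest located minimum. On the order of the two paths, the blind forecast that the endo path would have the lower barrier holds: the barrier in electronic energy above the reactant at its lowest located minimum at ωB97M-V/def2-TZVP//B3LYP-D3(BJ)/def2-SVP in the gas phase on the endo path, 22.5 kcal/mol, is lower than that on the exo path, 24.5 kcal/mol. The blind forecast of 2.5 kcal/mol for the gap by which the endo path would lie below the other, both barriers taken in electronic energy above the reactant at its lowest located minimum at ωB97M-V/def2-TZVP//B3LYP-D3(BJ)/def2-SVP in the gas phase, came out 0.5 kcal/mol too large, which counts as a hit. In the calculation, the endo path is favoured over the exo path, of the paths computed, and the barrier in electronic energy above the reactant at its lowest located minimum at ωB97M-V/def2-TZVP//B3LYP-D3(BJ)/def2-SVP in the gas phase of the endo path lies 2.0 kcal/mol below that of the exo path.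

Both paths end in the diene and sulfur dioxide. The reaction energy in electronic energy between the separate, relaxed molecules of the two sides at ωB97M-V/def2-TZVP//B3LYP-D3(BJ)/def2-SVP in the gas phase on the exo path, 10.1 kcal/mol, and that on the endo path, 10.1 kcal/mol, are about the same.

The next question concerns the saddle points themselves and how far the changing bonds have come there. For this question, bond orders are Wiberg bond orders in the IAO basis, at B3LYP-D3(BJ)/def2-SVP. The transition state is central in both paths. Turning to the two breaking bonds, the two paths are about the same in the mean share of their change in bond order that the two breaking bonds have made, the share of its change in bond order that C3-S4 has made, the share of its change in bond order that C6-O5 has made and the synchronicity, all at the transition state.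

The energies of the optimised geometries themselves offer a second comparison of the two paths: the barrier in electronic energy above the reactant at its lowest located minimum at B3LYP-D3(BJ)/def2-SVP in the gas phase on the endo path, 18.4 kcal/mol, is lower than that on the exo path, 20.0 kcal/mol.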